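What can be said before any calculation? The molecule `[CH2:8]=[S+:7][O-:9]` is a chain of three heavy atoms: carbon C8, sulfur S7 and oxygen O9. As drawn, S7 bears a formal positive charge and O9 a formal negative one. C8 carries two hydrogens and no other group, and O9 carries nothing at all. The partner `[CH:6]1=[CH:5]CCC1` is a ring of five carbons with one double bond, C5-C6. Each of these two atoms carries one hydrogen and one ring methylene group, and no other group stands on them.

Which bonds have to change? The overall reaction is `[CH2:8]=[S+:7][O-:9].C1C[CH:5]=[CH:6]C1>>C1C[C@H:5]2[CH2:8][S:7][O:9][C@H:6]2C1`. Two bonds form, C8-C5 and O9-C6. C8-S7 drops to a single bond and C5-C6 drops to a single bond. The product `C1C[C@H:5]2[CH2:8][S:7][O:9][C@H:6]2C1` holds a new ring of five atoms, C5, C8, S7, O9 and C6, fused to the carbon ring through C5 and C6.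

Where, then, is the fork? The drawing shows none in the bonds: both paths make the same two bonds and reach the same product. They differ by name, one exo and the other endo. What could such a name stand for here?

The forecaster reasoned that with no substituent on the carbon end the labels could only describe where the sulfur and its lone pair would point. The forecaster pictured the sulfur leaning over the ring methylene groups in the endo arrangement, and it pictured the sulfur leaning away from the ring in the exo arrangement. The forecaster reasoned that the saturated ring would offer no unsaturated group to help the endo arrangement. It thought that the lone pair would meet repulsion from the carbon-hydrogen bonds beneath it. The forecaster expected that the exo transition state would lie below the endo one. It argued that the flat ring would keep the penalty within bounds, and it guessed a figure for the gap.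

Before any height is named, the footing has to be clear: what follows is electronic energy at ωB97M-V/def2-TZVP on geometries from B3LYP-D3(BJ)/def2-SVP in the gas phase wherever nothing else is named, with each barrier counted from the separated molecules. On the order of the two barriers, the blind forecast that the exo path would have the lower barrier holds: the barrier in electronic energy above the separated molecules at ωB97M-V/def2-TZVP//B3LYP-D3(BJ)/def2-SVP in the gas phase on the endo path, 19.5 kcal/mol, is higher than that on the exo path, 18.0 kcal/mol. The blind forecast of 1.5 kcal/mol for the gap by which the exo path would lie below the other, both barriers taken in electronic energy above the separated molecules at ωB97M-V/def2-TZVP//B3LYP-D3(BJ)/def2-SVP in the gas phase, came out exactly right, which counts as a hit.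

What does the calculation say of the fork, taken by itself? The barrier in electronic energy above the separated molecules at ωB97M-V/def2-TZVP//B3LYP-D3(BJ)/def2-SVP in the gas phase of the endo path lies 1.5 kcal/mol above that of the exo path. On the two paths as rivals, the exo path is favoured over the endo path, of the paths computed.

What has to be known next is what the two transition states look like, and the terms need fixing for that: by bond order is meant the Wiberg bond order in the IAO basis, by charge the IAO charge, at B3LYP-D3(BJ)/def2-SVP. How far along is the reaction at the saddle points? The transition state is early in both paths.

And the two forming bonds? The optimised exo structure has C8-C5 at 2.22 Å and O9-C6 at 2.25 Å at the exo transition state, and the optimised endo structure has C8-C5 at 2.19 Å and O9-C6 at 2.30 Å at the endo transition state. Can one bond be set side by side across the fork? For the bond to oxygen, O9-C6 at the exo transition state, 2.25 Å, is shorter than that bond at the endo transition state, 2.30 Å.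

Do the charges on the reacting atoms separate the two structures? The two paths are about the same in the charge on C8, the charge on O9, the charge on C5 and the charge on C6, all at the transition state.

A sceptic also asks about the far end of each path. Both paths end in the one drawn product, `C1C[C@H]2CSO[C@H]2C1`. The reaction energy in electronic energy between the separate, relaxed molecules of the two sides at ωB97M-V/def2-TZVP//B3LYP-D3(BJ)/def2-SVP in the gas phase on the exo path, -39.6 kcal/mol, and that on the endo path, -39.6 kcal/mol, are about the same.

What remains is a second reading of both barriers, taken on the level that gave the geometries. The barrier in electronic energy above the separated molecules at B3LYP-D3(BJ)/def2-SVP in the gas phase on the exo path, 7.4 kcal/mol, and that on the endo path, 8.3 kcal/mol, are about the same.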